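In `C[Si](C)(C)O[C@@H:2]1[CH:8]=[CH:4][C:1]1=O>>C[Si](C)(C)O/[CH:2]=[CH:8]\[CH:4]=[C:1]=O` the bond that has to break is C1-C2, and no bond has to form between atoms that start apart. Let us walk along the drawing from there. C1-C4 rises to a double bond. C8-C2 rises to a double bond as well. C4-C8 drops to a single bond. The ring as drawn has four carbons, one of them a carbonyl carbon, and it opens to a chain of the same four carbons, with a ketene at one end.

All the members share that skeleton and that change. What differs is the group on C2, and C2 is one end of the very bond that breaks. Here are the five reactants on the board: the trimethylsiloxy member `C[Si](C)(C)O[C@@H]1C=CC1=O`, the benzyl member `O=C1C=C[C@H]1Cc1ccccc1`, the (trimethylsilyl)methyl member `C[Si](C)(C)C[C@@H]1C=CC1=O`, the phenoxy member `O=C1C=C[C@H]1Oc1ccccc1` and the trimethylsilyl member `C[Si](C)(C)[C@@H]1C=CC1=O`.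

We can sort them by the atom bonded to C2, which gives us three sets. The trimethylsiloxy and phenoxy members put an oxygen there. The benzyl and (trimethylsilyl)methyl members put a methylene carbon there. The trimethylsilyl member puts a silicon there. Going one atom out, the sets cross: a phenyl ring is bonded to the oxygen of the phenoxy member and to the methylene carbon of the benzyl member, and a silicon is bonded to the oxygen of the trimethylsiloxy member and to the methylene carbon of the (trimethylsilyl)methyl member.

That leaves us with some questions to write up. How high is the climb for each member? Do the two oxygen members stand side by side, and the two methylene members? Where does the silicon member stand? And what else changes from member to member along with the climb?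

We need to fix our convention for the energies: unless something else is named, an energy here is an electronic energy at ωB97M-V/def2-TZVP on geometries from B3LYP-D3(BJ)/def2-SVP in the gas phase, and a barrier is counted from the reactant at its lowest located minimum. With that agreed, we put the five members on the board, in rising order of the barrier in electronic energy above the reactant at its lowest located minimum at ωB97M-V/def2-TZVP//B3LYP-D3(BJ)/def2-SVP in the gas phase: the trimethylsilyl member, 23.5 kcal/mol; the benzyl member, 32.0 kcal/mol, and the (trimethylsilyl)methyl member, 32.9 kcal/mol, about the same; the phenoxy member, 35.9 kcal/mol; the trimethylsiloxy member, 37.8 kcal/mol. Across the five, the calculation gives a range of 14.3 kcal/mol between the lowest and the highest value of the barrier in electronic energy above the reactant at its lowest located minimum at ωB97M-V/def2-TZVP//B3LYP-D3(BJ)/def2-SVP in the gas phase in the series.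

Now we turn to the saddle point and to bond orders: the bond orders are of Wiberg's kind, in the IAO basis, at B3LYP-D3(BJ)/def2-SVP. How far has the breaking bond come there in each member? C1-C2 stands at 56% of its change in bond order at the transition state of the trimethylsiloxy member, and C1-C2 stands at 58% of its change in bond order at the transition state of the benzyl member. C1-C2 stands at 57% of its change in bond order at the transition state of the (trimethylsilyl)methyl member, and C1-C2 stands at 58% of its change in bond order at the transition state of the phenoxy member. C1-C2 stands at 58% of its change in bond order at the transition state of the trimethylsilyl member. Stepping back from the one bond to the whole path, the transition state is central in all five members.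

Our remaining quantity compares the reactant and the product of each member, and the calculation orders the members in rising order of the reaction energy in electronic energy between the separate, relaxed molecules of the two sides at ωB97M-V/def2-TZVP//B3LYP-D3(BJ)/def2-SVP in the gas phase: the trimethylsiloxy member, -7.2 kcal/mol, and the phenoxy member, -6.3 kcal/mol, about the same; the (trimethylsilyl)methyl member, -4.2 kcal/mol; the benzyl member, -2.2 kcal/mol, and the trimethylsilyl member, -2.1 kcal/mol, about the same.

Does the reaction energy go along with the barrier here?

Among the five members, in every pair that differs in both, the lower barrier in electronic energy above the reactant at its lowest located minimum at ωB97M-V/def2-TZVP//B3LYP-D3(BJ)/def2-SVP in the gas phase goes with the higher reaction energy between the separate, relaxed molecules of the two sides; in two further pairs the barrier differs though the reaction energy does not.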